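Which bonds change, between which labelled atoms, in the step `C[SiH:3](C)[O:7]/[CH:8]=[CH:5]\[CH:6]=[N:4]\c1ccc(C#N)cc1>>C[SiH:3](C)[N:4](c1ccc(C#N)cc1)/[CH:6]=[CH:5]\[CH:8]=[O:7]`, and what does its barrier come to? The reactant `C[SiH:3](C)[O:7]/[CH:8]=[CH:5]\[CH:6]=[N:4]\c1ccc(C#N)cc1` is an open chain with a heteroatom at each end: O7 carries a dimethylsilyl group, whose Si3 bears two methyl groups and one hydrogen, and N4 carries a phenyl ring with a cyano group para to N4. As drawn, from left to right, this step is a 1,5-shift of a silyl group from oxygen to nitrogen. The chain between the two heteroatoms runs O7, C8, C5, C6, N4, with a double bond between C8 and C5, a single bond between C5 and C6, and a double bond between C6 and N4. As drawn, O7 and C6 stand cis across the double bond at C8, and the aryl ring stands trans to C5 across the double bond at N4. The step forms one bond to silicon, N4-Si3, and breaks one, O7-Si3. Along the chain, C8-O7 rises to a double bond, C5-C8 drops to a single bond, C6-C5 rises to a double bond and N4-C6 drops to a single bond. What is new in the product `C[SiH:3](C)[N:4](/[CH:6]=[CH:5]\[CH:8]=[O:7])c1ccc(C#N)cc1` is an aldehyde carbonyl at C8, with O7 free of silicon, and a nitrogen N4 that now bears three groups: Si3, the aryl ring and C6. On geometries from B3LYP-D3(BJ)/def2-SVP throughout: electronic energies in the gas phase, with barriers from the reactant at its lowest located minimum. This step's barrier reads 9.2 kcal/mol at M06-2X/def2-TZVP and 7.3 kcal/mol at ωB97M-V/def2-TZVP, a move by -1.9 kcal/mol. The 64 steps of its class computed alike show -1.2 kcal/mol in the median for that change, eight of ten between -1.8 kcal/mol and -0.7 kcal/mol: this step lies under the lower end of that span. Take the barrier at M06-2X/def2-TZVP of a next step computed alike and add the median of its class; the barrier at ωB97M-V/def2-TZVP should lie within 0.6 kcal/mol of that: of the steps counted, eight of ten or more bear that out. Left as it stands, this step's 9.2 kcal/mol at M06-2X/def2-TZVP lies 1.9 kcal/mol from its barrier at ωB97M-V/def2-TZVP; with the median added the sum reads 8.0 kcal/mol and misses by 0.7 kcal/mol: outside the allowance. This step is one of the 64 steps counted.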